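The bonds to be made and broken are read from the labelled atoms of the reaction `CC[C:5](C(=O)OC)=[N+:2]=[N-:4].CO[C:7]#[CH:6]>>CC[C@:5]1(C(=O)OC)[N:2]=[N:4][CH:6]=[C:7]1OC`. The step drawn here, read from left to right, is a 1,3-dipolar cycloaddition of a diazo compound to an alkyne. Two molecules stand on the left side. In the diazo compound, C5 is double-bonded to N2 and N2 is double-bonded to N4, with a formal positive charge on N2 and a formal negative charge on N4. C5 also bears an ethyl group and a methyl ester group. The alkyne has a triple bond between C6 and C7; C7 bears a methoxy group and C6 bears one hydrogen. One neutral molecule stands on the right side, with a five-membered ring of C5, N2, N4, C6 and C7. C5-C7 is a new bond and N4-C6 is a new bond, and each joins an end of the diazo unit to an end of the alkyne. No bond is lost outright: C5-N2 drops to a single bond, and C7-C6 drops to a double bond. The formal charges on N2 and N4 are gone. The ring carbon C5 is drawn as a stereocentre, with the ethyl and ester groups as its two substituents outside the ring. The two levels differ in how the energy is computed, not in the structures: the geometries are those of B3LYP-D3(BJ)/def2-SVP; electronic energies in the gas phase are used throughout; each reaction energy is taken between the separate, relaxed molecules of the two sides. The reaction energy of this step is -56.1 kcal/mol at B3LYP-D3(BJ)/def2-SVP, -49.8 kcal/mol at B3LYP-D3(BJ)/def2-TZVP; that is a shift of +6.3 kcal/mol. In this class, with 479 steps counted, the median shift is +5.4 kcal/mol, with eight of ten between +4.5 kcal/mol and +7.5 kcal/mol; among those counted, this step lies inside that span. Given a further step of the class, the reaction energy at B3LYP-D3(BJ)/def2-TZVP is estimated as the one at B3LYP-D3(BJ)/def2-SVP plus 5.4 kcal/mol, with a margin of 2.1 kcal/mol, that span's farthest reach from its median; the margin tells how well the one level can stand in for the other in this class, not how accurate either is. Worked on this step, -56.1 kcal/mol plus 5.4 kcal/mol makes -50.7 kcal/mol; at B3LYP-D3(BJ)/def2-TZVP the calculation gives -49.8 kcal/mol, a gap of 0.9 kcal/mol, inside the margin. B3LYP-D3(BJ)/def2-TZVP puts this step's reaction energy too high: on the same geometries ωB97M-V/def2-TZVP gives -59.1 kcal/mol.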